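Exam question: which way round does `C/[N:6]=[N+:9](\C)[N-:5]C(=O)C(F)(F)F` add to `[CH:7]#[C:8]CC#N`, and how high is the barrier on each of the two paths?

Start with the groups on the reacting atoms. The first molecule is a chain of three nitrogens. N6 at one end carries a methyl group and is drawn with a double bond to N9. N9 in the middle carries a second methyl group and the formal positive charge. N5 at the other end carries the formal negative charge and the trifluoroacetyl group. The second molecule is a terminal alkyne: C7 carries hydrogen, and C8 carries the cyanomethyl group.

Each end of the chain can meet either alkyne carbon, and this gives the fork. Path 2 forms N6-C8 and N5-C7 and leads to `C[N:6]1[C:8](CC#N)=[CH:7][N:5](C(=O)C(F)(F)F)[N:9]1C`. Path 1 forms N6-C7 and N5-C8 and leads to `C[N:6]1[CH:7]=[C:8](CC#N)[N:5](C(=O)C(F)(F)F)[N:9]1C`. Each product holds a five-membered ring made of N6, N9, N5, C7 and C8. C7-C8, drawn triple in the alkyne, is drawn double in each product, and N6-N9, drawn double in the chain, is drawn single. The two paths differ only in the pairing of the ends.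

From the structures alone, the forecaster reasoned that the acyl group would make N5 the electrophilic end of the chain and leave N6 the richer end. The forecaster argued that the substituent on C8 would leave C7 the more nucleophilic alkyne carbon and C8 the better acceptor. That reasoning would pair N5 with C7 and N6 with C8. The forecaster thought that the large acyl group would also be better placed beside the bare C7 than beside C8 and its cyanomethyl arm. The forecaster judged that both effects would be small. The forecaster expected that path 2 would have the lower barrier.

What follows is electronic energy at ωB97M-V/def2-TZVP on geometries from B3LYP-D3(BJ)/def2-SVP in the gas phase wherever nothing else is named, with each barrier counted from the separated molecules. The blind forecast that path 2 would have the lower barrier does not hold: the barrier in electronic energy above the separated molecules at ωB97M-V/def2-TZVP//B3LYP-D3(BJ)/def2-SVP in the gas phase on path 2, 10.8 kcal/mol, is higher than that on path 1, 8.7 kcal/mol. As to the size of the gap, the blind forecast of 2.0 kcal/mol for the gap by which path 2 would lie below the other, both barriers taken in electronic energy above the separated molecules at ωB97M-V/def2-TZVP//B3LYP-D3(BJ)/def2-SVP in the gas phase, came out 4.1 kcal/mol too large.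

In the calculation, the barrier in electronic energy above the separated molecules at ωB97M-V/def2-TZVP//B3LYP-D3(BJ)/def2-SVP in the gas phase of path 2 lies 2.1 kcal/mol above that of path 1. Path 1 is favoured over path 2, of the paths computed. For the two products, the reaction energy in electronic energy between the separate, relaxed molecules of the two sides at ωB97M-V/def2-TZVP//B3LYP-D3(BJ)/def2-SVP in the gas phase on path 2, -62.8 kcal/mol, is higher than that on path 1, -64.8 kcal/mol.

What sets the two transition states apart? For the charges that come up here, by bond order is meant the Wiberg bond order in the IAO basis, by charge the IAO charge, at B3LYP-D3(BJ)/def2-SVP. On the position along the path, the transition state is early in both paths.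

The saddle point of path 2 shows 2.17 Å for N6-C8 and 2.10 Å for N5-C7 at the transition state of path 2. In the bond-by-bond comparison, N5-C7 and N6-C8 are about equally far along at the transition state of path 2. The saddle point of path 1 shows 2.06 Å for N6-C7 and 2.20 Å for N5-C8 at the transition state of path 1, and there too N6-C7 and N5-C8 are about equally far along at the transition state of path 1.

Next come the atoms themselves. On the nitrogen that carries the trifluoroacetyl group, the charge on N5 at the transition state of path 1, -0.25 e, and that at the transition state of path 2, -0.23 e, are about the same. The alkyne carbons of path 2 carry -0.05 e on C8 at the transition state of path 2 and -0.16 e on C7. Those of path 1 carry 0.00 e on C8 at the transition state of path 1 and -0.20 e on C7.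

Finally, for the level used to find the geometries, the barrier in electronic energy above the separated molecules at B3LYP-D3(BJ)/def2-SVP in the gas phase on path 2, 4.6 kcal/mol, is higher than that on path 1, 2.1 kcal/mol.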